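In `C/[N:8]=[N+:7](\C)[N-:9]c1ccccc1Cl.Cl[C:2]#[CH:6]>>C[N:8]1[N:7](C)[N:9](c2ccccc2Cl)[CH:6]=[C:2]1Cl`, the groups at the reacting atoms can be read off directly: N8 and N7 each bear a methyl group, and N9 bears a phenyl ring with chlorine on the ring carbon next to the one bonded to N9. On the other partner, C2 bears chlorine and C6 bears hydrogen. As drawn, from left to right, this step is a 1,3-dipolar cycloaddition of an azimine to an alkyne.

The molecule on the left, `C/[N:8]=[N+:7](\C)[N-:9]c1ccccc1Cl`, is an open chain of three nitrogens, with N7 in the middle and N8 and N9 at the ends. N8 and N7 are joined by a double bond, and N7 and N9 by a single bond. The drawing places a formal positive charge on N7 and a formal negative charge on N9. The second reactant, `[CH:6]#[C:2]Cl`, is chloroacetylene, an alkyne whose two carbons, C2 and C6, are joined by a triple bond.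

Two bonds form: N8-C2 joins the methyl-bearing chain end to the chlorine-bearing carbon, and N9-C6 joins the aryl-bearing chain end to the hydrogen-bearing carbon. N8-N7 drops to a single bond, and the triple bond C2-C6 becomes a double bond. The product, `CN1C(Cl)=CN(c2ccccc2Cl)N1C`, is a ring of five atoms, three nitrogens in a row and two carbons, and every atom in it is drawn without a formal charge.

The comparison is of electronic energies in the gas phase; one set of geometries, optimised at B3LYP-D3(BJ)/def2-SVP, serves both levels; reaction energies are differences between the separate, relaxed molecules of the two sides. For this step the calculation gives a reaction energy of -53.0 kcal/mol at B3LYP/def2-SVP and of -61.5 kcal/mol at B3LYP-D3(BJ)/def2-SVP: a shift of -8.5 kcal/mol. Within the class, over 413 counted steps, shifts run from -9.8 kcal/mol to -6.8 kcal/mol in eight cases of ten, with a median of -8.1 kcal/mol; among those counted, this step lies inside that span. For a further step of this class, the class's rule gives that step's reaction energy at B3LYP-D3(BJ)/def2-SVP as the one at B3LYP/def2-SVP less 8.1 kcal/mol; 1.7 kcal/mol is the margin (how far that span reaches from its median); such a margin covers the move from one level to the other and says nothing of the error left at the second. Worked on this step, -53.0 kcal/mol less 8.1 kcal/mol makes -61.1 kcal/mol, against -61.5 kcal/mol at B3LYP-D3(BJ)/def2-SVP; the two values lie 0.4 kcal/mol apart, inside the margin.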